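Notes to self on this step: `O=C([C@@H]1CC(CC)(c2n1c(=O)c(n[c:4]2[Cl:5])NC1CCC1)CC)NCc1cc2c(c(N)no2)cc1.C[S-:7]>>c12c(c(no2)N)ccc(c1)CNC([C@@H]1CC(CC)(c2n1c(c(n[c:4]2[S:7]C)NC1CCC1)=O)CC)=O.[Cl-:5]`.

The forecaster's opening thought was that the ring nitrogen beside C4 should help by withdrawing electron density. The forecaster judged C4 to be only partly activated all the same. It reasoned that addition at C4 would push charge mainly onto the alkyl-substituted ring-fusion carbon, from where the charge could not reach the carbonyl oxygen or the ring nitrogen directly. The forecaster also expected the amino substituent to donate electron density and the alkyl groups to give no help. It concluded that no stable addition intermediate should form. The forecaster thought chloride a good leaving group and sulfur a soft nucleophile, so it pictured one transition state with sulfur arriving as chlorine departs.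

For the barrier, the forecaster reasoned that the bare thiolate should sit strongly bound to the amide and amine hydrogens before attack. It expected those contacts to be partly given up as charge spreads into the ring, and that loss should raise the barrier. At the transition state both bonds should be stretched past their normal lengths. The forecaster expected C4-Cl5 to be noticeably longer than usual but not broken, and it expected C4-S7 to be clearly longer than in the product. It pictured the two changes as fairly balanced.

Back to the drawn structures: Cl5 sits on C4, and S7 carries the negative charge of the methanethiolate. C4-S7 forms and C4-Cl5 breaks. What happens here is an attack by an anionic nucleophile at an aromatic carbon that bears a halogen. Both energies and geometries were taken from the neural network potential OrbMol v2. For these notes, gas-phase electronic energy is meant, measured from the complex of both partners, unless noted.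

How high is the climb? The calculation returns a barrier of 24.1 kcal/mol. The blind forecast of 27.0 kcal/mol for the barrier came out 2.9 kcal/mol too high. Across the whole step there is a -40.0 kcal/mol reaction energy from start to end of the path, the products staying together as one complex. One starting conformer stands behind the barrier.

Now the bonds. For these, bond orders (Wiberg) and charges were computed with GFN2-xTB. The saddle point carries a bond order of 0.51 for C4-S7 in the transition structure and a bond order of 0.82 for C4-Cl5. The two changes are less balanced than the forecaster pictured, with the forming of C4-S7 ahead of the breaking of C4-Cl5.

Next, the lengths of the bond to chlorine. The reactant has C4-Cl5 of length 1.75 Å at the start of the path, and the saddle point has C4-Cl5 of length 1.87 Å at the saddle point. The forecast of 2.10 Å for C4-Cl5 ended up 0.23 Å too long.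

On the sulfur side, the product has a C4-S7 distance of 1.77 Å at the end of the path, and the optimised saddle point shows C4-S7 at 2.17 Å at the saddle point. The guess of 2.20 Å for C4-S7 was 0.03 Å too long. The potential was fitted to ωB97M-V/def2-TZVPD. To agree with DFT on like steps, the energy of the saddle point was lowered by three tenths of a kcal/mol.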